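What exactly comes apart in this bicyclic molecule, and what stands on each side of the step? Start with the reaction as drawn and the groups at its labelled carbons: `COC(=O)[C@H]1[C@H](C(F)(F)F)[C@@H:1]2[N:6]=[N:9][C@@:8]1(C)[N:7]=[N:3]2>>COC(=O)[C@H]1[C@H](C(F)(F)F)[CH:1]=[N:6][N:9]=[C:8]1C.[N:3]#[N:7]`. The step drawn here, read from left to right, is a retro-Diels-Alder loss of dinitrogen from the bicyclic adduct of an azine and an alkene. C1 carries one hydrogen, and C8 carries a methyl group. Next to C1 stands a ring carbon with a trifluoromethyl group and a hydrogen. Next to C8 stands a ring carbon with a methyl ester group and a hydrogen, and these two ring carbons are bonded to each other. C1 and C8 are the bridgeheads of the reactant, joined by three bridges: those two carbons, the pair N6 and N9, and the pair N3 and N7. Any two of the bridges close a six-membered ring. Each nitrogen pair is drawn with a double bond between its atoms. N6 is bonded to C1 and N9 to C8, while N3 is bonded to C1 and N7 to C8.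

The product side has two molecules. One is dinitrogen, made of N3 and N7. The other is a monocyclic compound whose six-membered ring consists of C1, N6, N9, C8 and the two substituted carbons. C8-N7 breaks, and N3-C1 breaks. No atoms that stood apart in the reactant become bonded. N7-N3 rises to the triple bond of dinitrogen. C1-N6 rises to a double bond, C8-N9 rises to a double bond, and N6-N9 drops to a single bond. C1 and C8 each have four neighbours in the reactant and three in the ring product.

The comparison is of electronic energies in the gas phase; each reaction energy is taken between the separate, relaxed molecules of the two sides; the two levels differ in how the energy is computed, not in the structures: the geometries are those of B3LYP-D3(BJ)/def2-SVP. This step's reaction energy is -39.6 kcal/mol at B3LYP/def2-SVP and -34.0 kcal/mol at B3LYP-D3(BJ)/def2-SVP: the reaction energy shifts by +5.6 kcal/mol. Over 538 counted steps of this class, shifts run from +4.8 kcal/mol to +5.9 kcal/mol in eight cases of ten, with a median of +5.4 kcal/mol; among those counted, this step lies inside that span. On a further step of the class, add 5.4 kcal/mol to its reaction energy at B3LYP/def2-SVP to estimate the one at B3LYP-D3(BJ)/def2-SVP, give or take 0.6 kcal/mol, that span's farthest reach from its median; the margin tells how well the one level can stand in for the other in this class, not how accurate either is. Applied to this step, the rule turns -39.6 kcal/mol into -34.2 kcal/mol (plus 5.4 kcal/mol); the calculation at B3LYP-D3(BJ)/def2-SVP has -34.0 kcal/mol, a gap of 0.2 kcal/mol, inside the margin.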